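Question: what does this step do to its bonds, and what is to be allowed for its barrier between two kinds of calculation on one set of geometries?

As drawn in `[H]/N=[C:6](\C)[C:7](C)(C)/[N:2]=[CH:4]\C>>[H]/N=[C:6](C)/[N+:2](=[CH:4]/C)[C-:7](C)C`, one methyl group sits on C6, one on C4 and two on C7. A class here gathers steps in which the same bonds change; in this step a carbon-nitrogen bond forms and a carbon-carbon bond breaks; its fellow members are steps that start from one molecule, from two public data sets, recomputed here. Of a structure only the changing bonds, and which of them have an atom in common, decide on membership; 10 non-hydrogen atoms is the largest member's size.

The reactant is a single open-chain molecule with two carbon-nitrogen double bonds. C6 bears its methyl group, a double bond to a nitrogen that carries a hydrogen, and a single bond to C7. C7 is a quaternary carbon, joined to its two methyl groups, to C6 and to N2. N2 is an imine nitrogen, with a single bond to C7 and a double bond to C4, and C4 bears a hydrogen beside its methyl group. In the step, C6-N2 forms and C7-C6 breaks, and C6 shifts with its groups from C7 to N2. At the saddle point C6, C7 and N2 form a ring of three atoms, and C4 lies outside it. New in the product is the C6-N2 bond: N2 now bears three carbons and a formal positive charge, and C7, left with its two methyl groups and N2, bears a formal negative charge.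

Electronic energies in the gas phase, barriers from the minimum at the reactant end of the path; both levels on geometries from B3LYP-D3(BJ)/def2-SVP. This step's barrier reads 61.8 kcal/mol at M06-2X/def2-TZVP and 64.7 kcal/mol at ωB97M-V/def2-TZVP, a move by +2.9 kcal/mol. For that change the class's median is -0.6 kcal/mol over 297 steps computed alike; eight of ten lie between -1.4 kcal/mol and +2.3 kcal/mol; this step lies over the upper end of that span. Here the allowance outweighs the class's median move, -0.6 kcal/mol; for a next step of this class computed alike, add the class's median to its barrier at M06-2X/def2-TZVP and allow 2.9 kcal/mol either way for the barrier at ωB97M-V/def2-TZVP: of the steps counted, eight of ten or more bear that out. This step's own barriers, 61.8 kcal/mol at M06-2X/def2-TZVP and 64.7 kcal/mol at ωB97M-V/def2-TZVP, differ by 2.9 kcal/mol; adding the median gives 61.2 kcal/mol and leaves 3.5 kcal/mol: outside the allowance; for this one step adding the median widens the miss. This step is itself among the 297 steps counted.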